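Exam question: how does the step `CC/[CH:2]=[CH:3]/[CH:8]=[O:7].CO/[CH:1]=[CH:5]/C>>CC[C@@H:2]1[CH:3]=[CH:8][O:7][C@H:1](OC)[C@H:5]1C` run from its two partners to the six-membered ring, and where on that path do the barrier and the bond changes lie?

Start at the reactant end of the path, with the two molecules as drawn. One partner is `CC/[CH:2]=[CH:3]/[CH:8]=[O:7]`. Along its chain C2 and C3 share a double bond, C3-C8 is a single bond, and C8 and O7 share another double bond. C2 carries an ethyl group, and C8 carries a hydrogen. The other partner is `CO/[CH:1]=[CH:5]/C`. C1 and C5 share its double bond; C1 carries a methoxy group and C5 a methyl group. As drawn, from left to right, this step is a hetero-Diels-Alder reaction of a heterodiene with an alkene. The donor group on the alkene sits under the heterodiene's two inner atoms, and the group on the alkene's other carbon points away from them.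

Now hold the drawn product `CC[C@@H:2]1[CH:3]=[CH:8][O:7][C@H:1](OC)[C@H:5]1C` against these two. Two new bonds form, C2-C5 and O7-C1. They close a ring of six atoms: C2, C3, C8, O7, C1 and C5. C2-C3, C8-O7 and C5-C1 each drop to a single bond, and C3-C8 rises to a double bond. C1 now carries two oxygen atoms, O7 and that of the methoxy group, while C5 keeps its methyl group and C2 its ethyl group.

What the drawing leaves open is where the transition state stands on the path, how high it stands, and in what order the two new bonds change. Unless the sentence names something else, read every energy as electronic energy at B3LYP-D3(BJ)/def2-SVP in the gas phase and every barrier as measured from the complex of the two partners. The bond orders are of Wiberg's kind, in the IAO basis and the charges are IAO charges.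

Where does the transition state lie? The transition state is reached at 43% of the stretch of the path in which the bonds change. The calculation gives that point a barrier of 17.8 kcal/mol above the complex of the two partners, in electronic energy at B3LYP-D3(BJ)/def2-SVP in the gas phase. Beside it stands a barrier of 20.7 kcal/mol above the complex of the two partners, in electronic energy at ωB97M-V/def2-TZVP//B3LYP-D3(BJ)/def2-SVP in the gas phase.

How far have the two forming bonds come at that point? Early or late is judged here by the bond orders: on average the two forming bonds have come 37% of their way at the transition state (early under 40%, late over 60%), which makes it early; the place on the way, in per cent of the stretch, is a second measure. Which of C2-C5 and O7-C1 has come further there? At the transition state, O7-C1 is less advanced than C2-C5. Do the two bonds change together or one after the other? Along the path O7-C1 lags behind C2-C5. At which place on the path is each bond half changed? C2-C5 is half changed at 41% of the stretch of the path in which the bonds change, and O7-C1 is half changed at 68% of that stretch.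

C2 and C5 are the atoms to watch now, with O7 and C1 beside them: once 49% of the stretch of the path in which the bonds change lies behind, the electronic energy at B3LYP-D3(BJ)/def2-SVP in the gas phase has come to 17.2 kcal/mol above the complex of the two partners; C2-C5 measures 1.87 Å (bond order 0.64), O7-C1 measures 2.30 Å (0.25). Then look again at the same four atoms, C2, C5, O7 and C1: once 97% of that stretch lies behind, the energy has come to -10.1 kcal/mol; C2-C5 measures 1.56 Å (bond order 0.96), O7-C1 measures 1.61 Å (0.79). From the point at 97% of that stretch the energy has 15.6 kcal/mol yet to fall to the minimum at the product end of the path. In the calculation the step as a whole has a -25.7 kcal/mol reaction energy between the minima at the two ends of the path, in electronic energy at B3LYP-D3(BJ)/def2-SVP in the gas phase.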